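`C[C:1](=[C:2]=O)[C@H:4](N)O`

A methyl group sits on C1, a doubly bound oxygen on C2, and an amino group, a hydroxyl group and the hydrogen H4 on C4 in the step `C[C:1](=[C:2]=O)[C@H:4](N)O>>C/[C:1]([CH:2]=O)=[C:4](\N)O`. What changes in this step is this: a carbon-hydrogen bond forms, a carbon-hydrogen bond breaks, a carbon-carbon single bond becomes a double bond and a carbon-carbon double bond becomes a single bond; the class of this step holds steps that start from one molecule, taken from a public data set and computed anew, that share one pattern of such changes with it. The sorting looks at the changing bonds and at which of them share an atom, at nothing beyond in the molecule; the members hold up to 8 non-hydrogen atoms.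

What is the reactant? The reactant is a ketene, `C[C:1](=[C:2]=O)[C@H:4](N)O`: C1 and C2 share a double bond, C2 is a carbon with two double bonds, and C1 is joined by a single bond to C4, a stereocentre with four different substituents.

Which atom receives H4? C2 does. The hydrogen crosses from C4 to C2, past C1: the C4-H4 bond breaks and the C2-H4 bond forms. At the saddle point the reacting atoms form a ring of four atoms.

What becomes of the two carbon-carbon bonds at C1? C4-C1 rises to a double bond, and C1-C2 drops to a single bond.

What is new in the product, `C/[C:1]([CH:2]=O)=[C:4](\N)O`? An aldehyde group at C2, and at C4, on the new double bond, the amino and hydroxyl groups with no hydrogen left.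

The geometries come from B3LYP-D3(BJ)/def2-SVP; the barriers, electronic energies in the gas phase, count from the minimum at the reactant end of the path.

Between B3LYP/def2-SVP and B3LYP-D3(BJ)/def2-SVP this step's barrier moves by -0.1 kcal/mol: from 34.6 kcal/mol to 34.5 kcal/mol. The class's own record, 194 steps computed alike: a median move of -0.1 kcal/mol, eight of ten from -0.6 kcal/mol to +0.3 kcal/mol: this step lies inside that span. A small median move, -0.1 kcal/mol: the allowance is what to mind; take the barrier at B3LYP/def2-SVP of a next step computed alike and add the median of its class; the barrier at B3LYP-D3(BJ)/def2-SVP should lie within 0.5 kcal/mol of that: in the class itself that held for eight of ten or more of the steps. Taken as it is, this step's barrier at B3LYP/def2-SVP misses the one at B3LYP-D3(BJ)/def2-SVP by 0.1 kcal/mol; adding the median gives 34.5 kcal/mol and leaves 0.0 kcal/mol: within the allowance. This step belongs to the 194 steps counted.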